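`CC(=O)OC[N+:8]([BH-:5](C)C)=[CH2:7]>>CC(=O)OC[N:8]([B:5](C)C)[CH3:7]`

`CC(C)C[N+:8]([BH-:5](C)C)=[CH2:7]>>CC(C)C[N:8]([B:5](C)C)[CH3:7]`

Each of the two reactions drawn here, read from left to right, is a hydride shift from boron to carbon in the Lewis adduct of a borane and an imine.

The acetoxymethyl member and the isobutyl member share one reacting core. Nitrogen N8 carries a formal positive charge and a double bond to the methylene carbon C7; it is also bonded to boron B5, which carries a formal negative charge, two methyl groups and the hydrogen H5. In both reactions one bond forms and one breaks: H5-C7 forms and B5-H5 breaks. The drawn C7-N8 double bond drops to a single bond. Carbon C7 ends as a methyl group on N8, and both formal charges disappear. Each product is a neutral molecule with three-coordinate boron: B5 keeps its two methyl groups and its bond to N8, and N8 holds B5, the new methyl group and the changed group. That group is the third substituent on N8. In the acetoxymethyl member it is a methylene carbon joined through oxygen to an acetyl group, forming an ester unit; in the isobutyl member it is a methylene carbon joined to a carbon bearing two methyl groups. It sits directly on N8, the atom bonded to both C7 and B5.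

No structure is optimised anew for either level: the geometries are those of B3LYP-D3(BJ)/def2-SVP; every barrier below is an electronic energy in the gas phase; the zero of both barriers is the reactant at its lowest located minimum; two barriers that lie 1.0 kcal/mol or less apart count as too close to call.

The acetoxymethyl member's barrier stands at 25.2 kcal/mol and the isobutyl member's at 28.2 kcal/mol at M06-2X/def2-TZVP; between the two lies a gap of 3.0 kcal/mol, the acetoxymethyl member being the lower.

At ωB97M-V/def2-TZVP, the acetoxymethyl member has a barrier of 24.2 kcal/mol and the isobutyl member one of 27.3 kcal/mol, a gap of 3.1 kcal/mol with the acetoxymethyl member as the lower.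

The change from M06-2X/def2-TZVP to ωB97M-V/def2-TZVP moves the acetoxymethyl member's barrier by -1.0 kcal/mol and the isobutyl member's by -0.9 kcal/mol: the gap (the isobutyl member's barrier less the acetoxymethyl member's) goes from +3.0 kcal/mol to +3.1 kcal/mol and so moves by 0.1 kcal/mol.

With 130 pairs of 95 reactions of this class counted, a barrier's move has a median size of 0.4 kcal/mol, a gap's move one of 0.4 kcal/mol, and eight of ten gaps move by no more than 0.7 kcal/mol; where the gap is called at M06-2X/def2-TZVP, in 78 pairs, the order holds at ωB97M-V/def2-TZVP in 74, turns in none and is too close to call in 4; this pair is among those counted.

Turning to a further pair of the class, the gap at M06-2X/def2-TZVP carries over to ωB97M-V/def2-TZVP as it is, within 0.7 kcal/mol in eight cases of ten; the barriers themselves move no further in this class: 0.4 kcal/mol in the median against 0.4 kcal/mol; none of these numbers says how accurate either level is.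

With 0.1 kcal/mol, the move of this pair's gap lies within the allowance of 0.7 kcal/mol; the order of the two holds, with the acetoxymethyl member the lower at M06-2X/def2-TZVP as at ωB97M-V/def2-TZVP.

How often such an estimate holds was counted on some computed cases of the class; for further cases it may hold less often.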